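In `CC(=O)[N-:2][N+:5](C)=[CH2:4].C=CC[CH:8]=[CH2:9]>>C=CC[C@H:8]1[CH2:4][N:5](C)[N:2](C(C)=O)[CH2:9]1`, an acetyl group sits on N2 and a methyl group on N5, and an allyl group sits on C8. The step drawn here, read from left to right, is a 1,3-dipolar cycloaddition of an azomethine imine to an alkene. The reacting atoms of the azomethine imine form a chain of three, N2, N5 and C4. N2 carries the formal negative charge and is bonded to the carbonyl carbon of the acetyl group. N5 carries the formal positive charge and, besides its methyl group, holds N2 by a single bond and C4 by a double bond. C4 is a methylene end with two hydrogens and no other substituent. The alkene partner is a diene in which one methylene group separates two terminal double bonds. One of these reacts, the double bond between C8 and C9. C8 carries one hydrogen and the allyl group, and C9 is a methylene end with two hydrogens. The other double bond, at the end of the allyl group, stays as drawn. Two bonds form in this step: C4-C8 joins the methylene end of the azomethine imine to the substituted alkene carbon, and N2-C9 joins the acetyl-bearing nitrogen to the methylene end of the alkene. C4-N5 drops to a single bond, and C8-C9 drops to a single bond. The formal charges on N2 and N5 are gone in the product, a neutral five-membered ring with two adjacent nitrogens, in which C8 is a stereocentre bearing the allyl group. The transition state of this step has the endo shape. The geometries come from B3LYP-D3(BJ)/def2-SVP; the barriers, electronic energies in the gas phase, count from the separated molecules. This step's barrier reads 16.7 kcal/mol at B3LYP/def2-SVP and 7.8 kcal/mol at B3LYP-D3(BJ)/def2-SVP, a move by -8.9 kcal/mol. In its class, 97 steps computed alike, the same change comes to -9.5 kcal/mol in the median and to between -10.3 kcal/mol and -8.2 kcal/mol in eight of ten: this step lies inside that span. What to allow for on a next step of this class computed alike: 1.3 kcal/mol around the barrier at B3LYP/def2-SVP with the class's median added, as in eight of ten or more of these steps. This step's own sum, 7.2 kcal/mol, misses its barrier at B3LYP-D3(BJ)/def2-SVP by 0.6 kcal/mol: within the allowance; taken as it is, the barrier at B3LYP/def2-SVP misses that at B3LYP-D3(BJ)/def2-SVP by 8.9 kcal/mol; this step is itself among the 97 steps counted.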